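Which groups sit on or next to the reacting atoms of `Cl[C:1]1=[CH:9]CC[CH:4]=[CH:2]1.CC(=O)[C:6]#[CH:8]>>CC(=O)[C:6]1=[CH:8][C@H:4]2CC[C@@H:9]1[C:1](Cl)=[CH:2]2`? On the ring, a chlorine sits on C1, and C1 is doubly bonded to the reacting carbon C9. The other reacting ring carbon, C4, is doubly bonded to C2 and carries a hydrogen. Two methylene groups complete a six-membered ring. On the alkyne, a ketone group sits on C6, while C8 carries a hydrogen. What has to change? C9-C6 and C4-C8 are the new bonds. C1-C2 rises to a double bond, C9-C1 and C2-C4 drop to single bonds, and C6-C8 drops to a double bond.

The step drawn here, read from left to right, is a Diels-Alder reaction with an alkyne as the dienophile. Turning an acyl group about its bond to the alkyne carbon can give more than one saddle point, and only one of them is given here, so its barrier is not shown to be the lowest; in a check of twelve reactions of ester and ketone alkynes (b3lyp-d3bj with def2-svp, three starts each, one group turned) two or three were found, the next about as high as the lowest on ten.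

What might be expected before any calculation? The forecaster reasoned that the ketone group would make the alkyne a useful partner by lowering its empty orbital. The forecaster thought the chlorine would hinder the forming C9-C6 bond, so the barrier should stay above those of the most activated open-chain cases. The forecaster argued that trading two pi bonds for two new single bonds would pay more in energy than with an alkene partner. It expected the bridged bicyclic product to give part of that back, and it thought the ketone would gain nothing extra from staying conjugated.

Before a barrier can be quoted, its terms must be known: unless something else is named, an energy here is an electronic energy at ωB97M-V/def2-TZVP on geometries from B3LYP-D3(BJ)/def2-SVP in the gas phase and a barrier is counted from the separated molecules. On those terms the calculation gives a barrier of 16.7 kcal/mol at ωB97M-V/def2-TZVP//B3LYP-D3(BJ)/def2-SVP in the gas phase, in electronic energy, above the separated molecules. The blind forecast of 21.0 kcal/mol for the barrier in electronic energy above the separated molecules at ωB97M-V/def2-TZVP//B3LYP-D3(BJ)/def2-SVP in the gas phase came out 4.3 kcal/mol too high.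

Yet what kind of energy should a careful reader quote? Does that figure stay put once the nuclei are allowed to vibrate? The next kind of energy brings a barrier of 18.1 kcal/mol at ωB97M-V/def2-TZVP//B3LYP-D3(BJ)/def2-SVP in the gas phase, in electronic energy with zero-point energy, above the separated molecules. Enthalpy comes next, with a barrier of 17.6 kcal/mol at ωB97M-V/def2-TZVP//B3LYP-D3(BJ)/def2-SVP in the gas phase, in enthalpy, above the separated molecules. What happens once free energy enters? Here the saddle point carries a barrier of 31.2 kcal/mol at ωB97M-V/def2-TZVP//B3LYP-D3(BJ)/def2-SVP in the gas phase, in free energy (harmonic, 1 atm), above the separated molecules. How much hangs on the soft vibrations? The low-mode treatment yields a barrier of 31.7 kcal/mol at ωB97M-V/def2-TZVP//B3LYP-D3(BJ)/def2-SVP in the gas phase, in free energy (low modes after Grimme, 1 atm), above the separated molecules. One assumption remains to be examined. The standard state is the reference concentration to which a free energy is tied, and for dissolved species it is a molar concentration. On that footing the harmonic treatment yields a barrier of 29.3 kcal/mol at ωB97M-V/def2-TZVP//B3LYP-D3(BJ)/def2-SVP in the gas phase, in free energy (harmonic, 1 M), above the separated molecules. The low-mode version arrives at a barrier of 29.8 kcal/mol at ωB97M-V/def2-TZVP//B3LYP-D3(BJ)/def2-SVP in the gas phase, in free energy (low modes after Grimme, 1 M), above the separated molecules.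

And from where is all this counted? The two partners can rest together in a complex at the reactant end of the path, and that minimum is a starting point of its own. From there the saddle point stands at a barrier of 22.4 kcal/mol at ωB97M-V/def2-TZVP//B3LYP-D3(BJ)/def2-SVP in the gas phase, in electronic energy, above the complex of the two partners. The free-energy counterpart is a barrier of 24.5 kcal/mol at ωB97M-V/def2-TZVP//B3LYP-D3(BJ)/def2-SVP in the gas phase, in free energy (low modes after Grimme, 1 M), above the complex of the two partners. How far apart do the two zeros lie? Counted from the complex of the two partners the barrier in electronic energy at B3LYP-D3(BJ)/def2-SVP in the gas phase is 8.4 kcal/mol higher than counted from the separated molecules. The depth of the complex is no sharp number here: in a double-zeta basis close partners borrow each other's basis functions, and that lowers both the complex and the transition state by a few kcal/mol against the separated molecules.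

Where does the step lead? The path ends with a reaction energy of -48.5 kcal/mol at B3LYP-D3(BJ)/def2-SVP in the gas phase, in electronic energy, between the minima at the two ends of the path. The step carries a reaction energy of -49.8 kcal/mol at ωB97M-V/def2-TZVP//B3LYP-D3(BJ)/def2-SVP in the gas phase, in electronic energy, between the minima at the two ends of the path. The calculation also finds a reaction energy of -57.3 kcal/mol at ωB97M-V/def2-TZVP//B3LYP-D3(BJ)/def2-SVP in the gas phase, in electronic energy, between the separate, relaxed molecules of the two sides. The blind forecast of -42.0 kcal/mol for the reaction energy in electronic energy between the separate, relaxed molecules of the two sides at ωB97M-V/def2-TZVP//B3LYP-D3(BJ)/def2-SVP in the gas phase came out 15.3 kcal/mol too high.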